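`C=C[C:8](C(=O)OC)=[N+:3]=[N-:2].COC(=O)OC[C:6]#[CH:5]`

I start with the ring in which the bonds change. It has five atoms: C8, N3, N2, C5 and C6. The reaction as drawn is `C=C[C:8](C(=O)OC)=[N+:3]=[N-:2].COC(=O)OC[C:6]#[CH:5]>>C=C[C@@:8]1(C(=O)OC)[N:3]=[N:2][CH:5]=[C:6]1COC(=O)OC`. The step drawn here, read from left to right, is a 1,3-dipolar cycloaddition of a diazo compound to an alkyne.

Now I read the partners, one at a time. On the left, C8 is the carbon of the diazo unit. It carries a vinyl group and a methyl ester group, and it is double-bonded to N3. N3 bears the formal plus charge. N2 stands at the end of the chain and bears the formal minus charge. That gives me a three-atom unit with C8 and N2 as its ends.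

On the right, C5 and C6 are the two alkyne carbons. C5 is the terminal one and carries a hydrogen. C6 carries a methylene group, and that methylene leads through oxygen to a methyl carbonate. That gives me a two-atom unit.

Now the product. C8 is joined to C6 and N2 is joined to C5, so the two units close into a ring of five. Two bonds form: C8-C6 and N2-C5. In the drawing, C8-N3 drops to a single bond. C6-C5 goes from triple to double in the drawing. C8 now carries four different groups: the vinyl group, the ester group, N3 and C6. The drawn product has no formal charges left. The vinyl group, the ester group and the carbonate stay as drawn. That is my map of the structures.

I fix my terms now. The level is B3LYP-D3(BJ)/def2-SVP in the gas phase, the energies are given in electronic energy and a barrier is counted from the complex of the two partners, unless something else is named. Bond orders are Wiberg bond orders in the IAO basis.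

I follow one path from the reactant end to the product end. The path runs in one stage.

Where does the transition state lie? The transition state is reached at 37% of the stretch of the path in which the bonds change. There I look at C8-C6 and N2-C5. 37% into the stretch of the path in which the bonds change, the electronic energy at B3LYP-D3(BJ)/def2-SVP in the gas phase stands at 20.6 kcal/mol above the complex of the two partners; C8-C6 is 2.31 Å long (bond order 0.26), N2-C5 is 2.10 Å long (0.36).

How high is the barrier? The climb comes out as a 20.6 kcal/mol barrier above the complex of the two partners, in electronic energy at B3LYP-D3(BJ)/def2-SVP in the gas phase. Beside it stands a 24.1 kcal/mol barrier above the complex of the two partners, in electronic energy at ωB97M-V/def2-TZVP//B3LYP-D3(BJ)/def2-SVP in the gas phase.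

Is this transition state early or late? At the transition state the two forming bonds stand, on average, at 30% of their change in bond order; under 40% counts as early and over 60% as late, so it is early; the per cent of the stretch measures something else, the place on the way.

Now the close of the stretch. I look again at C8-C6 and N2-C5. 100% into the stretch of the path in which the bonds change, the electronic energy at B3LYP-D3(BJ)/def2-SVP in the gas phase stands at 24.4 kcal/mol below the complex of the two partners; C8-C6 is 1.63 Å long (bond order 0.90), N2-C5 is 1.47 Å long (1.06).

At 100% of that stretch the path is not yet at its end: the energy there lies 9.7 kcal/mol above the minimum at the product end of the path. The calculation gives a reaction energy that comes to -34.1 kcal/mol between the minima at the two ends of the path, in electronic energy at B3LYP-D3(BJ)/def2-SVP in the gas phase.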